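`COc1cccc([N:9]2[CH2:5][C:6]2(C#N)C#N)c1>>COc1cccc([N+:9](=[CH2:5])[C-:6](C#N)C#N)c1`

`N#Cc1cccc([N:9]2[CH2:5][C:6]2(C#N)C#N)c1>>N#Cc1cccc([N+:9](=[CH2:5])[C-:6](C#N)C#N)c1`

Each of the two reactions drawn here, read from left to right, is a ring opening of an aziridine to an azomethine ylide.

One change separates the two structures: the group on the aryl ring attached to N9 is a methoxy group in the 3-methoxyphenyl member and a cyano group in the 3-cyanophenyl member. Everything else is drawn identically.

Each reactant is an aziridine, a three-membered ring of one nitrogen and two carbons. Ring atoms to keep straight: N9 carries the aryl ring, C5 is a methylene carbon, and C6 carries two cyano groups.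

Reading across the arrow, for both members at once: C6-C5 breaks, and that opens the ring. N9-C5 rises to a double bond. N9 stays attached to C6 through a single bond, and no bond forms between atoms that were unconnected in the reactant.

Now the position of the varied group. The aryl ring is attached to N9 through one ring carbon, and the methoxy or cyano group stands meta to that carbon. It is out on the aryl ring, away from the reacting atoms: on no atom that gains or loses a bond, and on none next to one.

The products are open-chain azomethine ylides. N9 bears a formal positive charge and is double-bonded to the methylene carbon C5, while C6 bears a formal negative charge and keeps its two cyano groups.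

No lower barrier is named where the two lie within 1.0 kcal/mol; both kinds of energy rest on the geometries computed at B3LYP-D3(BJ)/def2-SVP, and the harmonic frequencies are computed there too; the numbers compared are barriers at B3LYP-D3(BJ)/def2-SVP in the gas phase; for either member a barrier is the height above the reactant at its lowest located minimum; for the free energies every molecule counts as an ideal gas at 1 atm and 298.15 K.

The barriers in electronic energy are 24.0 kcal/mol for the 3-methoxyphenyl member and 25.2 kcal/mol for the 3-cyanophenyl member; between the two lies a gap of 1.2 kcal/mol, the 3-methoxyphenyl member being the lower.

For the 3-methoxyphenyl member the barrier in free energy is 22.4 kcal/mol, for the 3-cyanophenyl member it is 23.5 kcal/mol; between the two lies a gap of 1.1 kcal/mol, the 3-methoxyphenyl member being the lower.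

Between electronic energy and free energy the two barriers move by -1.6 kcal/mol (the 3-methoxyphenyl member) and -1.7 kcal/mol (the 3-cyanophenyl member): the gap (the 3-cyanophenyl member's barrier less the 3-methoxyphenyl member's) goes from +1.2 kcal/mol to +1.1 kcal/mol and so moves by 0.1 kcal/mol.

Across 90 counted pairs of 50 reactions in this class, a barrier's move has a median size of 1.6 kcal/mol, a gap's move one of 0.1 kcal/mol, and eight of ten gaps move by no more than 0.2 kcal/mol; the order that is called in electronic energy, in 16 pairs, stands in free energy in 14, is turned round in none and is too close to call in 2; this pair is one of those counted.

With a further pair of the class in view, take the gap in electronic energy as the estimate of the gap in free energy, usually to within 0.2 kcal/mol; against a gap's 0.1 kcal/mol, a barrier's own median move is 1.6 kcal/mol: twice as much or more; the 0.2 kcal/mol comes from the spread of the gaps' moves and says nothing of the error of the harmonic treatment.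

This pair's gap moves by 0.1 kcal/mol, within the allowance of 0.2 kcal/mol; the pair's order holds: the 3-methoxyphenyl member has the lower barrier in electronic energy and in free energy.

How often such an estimate holds was counted on some computed cases of the class; for further cases it may hold less often.

The electronic barriers are better taken from ωB97M-V/def2-TZVP, which on the same geometries gives 31.9 kcal/mol for the 3-methoxyphenyl member and 33.4 kcal/mol for the 3-cyanophenyl member.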